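Let us start at the reactant end of the path, with every bond still as drawn. You have `C[CH-:6]/[NH+:5]=[CH:3]\[N:8]=[CH2:2]`, an open chain. Read it with me from the left: a methyl group sits on C6, which carries a formal negative charge. C6 is bonded to N5, which carries a hydrogen and a formal positive charge. N5 is drawn with a double bond to C3, C3 has a single bond to N8, and N8 is drawn with a double bond to the methylene end C2. So the chain runs C6, N5, C3, N8, C2, and its two ends are carbons that share no bond.

Now look at the product, `C[CH:6]1[CH2:2][N:8]=[CH:3][NH:5]1`. What is new? The two ends are joined, so a ring of five atoms has closed, and the formal charges are gone. C6-C2 forms. C2-N8 and C3-N5 drop to single bonds, and C3-N8 rises to a double bond. The whole change is `C[CH-:6]/[NH+:5]=[CH:3]\[N:8]=[CH2:2]>>C[CH:6]1[CH2:2][N:8]=[CH:3][NH:5]1`.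

That leaves you with questions that the drawings cannot settle. How high is the climb to the ring? Where on the path does the transition state lie? How long is C6-C2 at each place, and how much bond is there?

Two conventions come next, and each is said only once. For the bonds, bond orders are Wiberg bond orders in the IAO basis and charges are IAO charges. For the energies, barriers are counted from the minimum at the reactant end of the path; unless something else is named they are given in electronic energy, in the gas phase, at B3LYP-D3(BJ)/def2-SVP.

Now walk along the path and keep your eye on the two chain ends. Where do they stand at the start of the stretch? In the calculation, at 1% of the stretch of the path in which the bonds change the electronic energy at B3LYP-D3(BJ)/def2-SVP in the gas phase is 4.2 kcal/mol above the minimum at the reactant end of the path, with C6-C2 at 2.92 Å (bond order 0.25).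

Where is the top? Here the transition state lies at 26% of the stretch of the path in which the bonds change, and judged by how far the bond changes have come, the transition state is early. Is there any second event hidden along the way? As computed, the path has a single stage.

Go on past the top and look again at the distance between the two end carbons, at the bond order and at the energy. You find that at 49% of the stretch of the path in which the bonds change the electronic energy at B3LYP-D3(BJ)/def2-SVP in the gas phase is 1.8 kcal/mol above the minimum at the reactant end of the path, with C6-C2 at 2.35 Å (bond order 0.59). How far has the new bond come on its way? C6-C2 is half changed at 49% of the stretch of the path in which the bonds change.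

Now to the question of height. The path itself has a barrier in electronic energy above the minimum at the reactant end of the path at B3LYP-D3(BJ)/def2-SVP in the gas phase that comes to 5.9 kcal/mol. How does the same climb look when the energy is taken again on the same geometries? That second evaluation yields a barrier in electronic energy above the minimum at the reactant end of the path at ωB97M-V/def2-TZVP//B3LYP-D3(BJ)/def2-SVP in the gas phase that comes to 3.9 kcal/mol.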